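The bonds to make and break come straight from the reaction as drawn, `O=C(c1ccco1)[CH:7]=[CH2:5].C[C:8](=[O:6])[O:10][OH:2]>>O=C(c1ccco1)[C@H:7]1[CH2:5][O:2]1.C[C:8]([OH:6])=[O:10]`: C5-O2, C7-O2 and H2-O6 form, and O2-H2 and O2-O10 break. What are you looking at? On the left stands a ketone whose carbonyl carbon carries two groups, a furan ring and a vinyl group. In that vinyl group, C7 is the carbon bonded to the carbonyl carbon, and C5 is the methylene end. Now read the partner atom by atom. C8 is its carbonyl carbon, with a methyl group on it. O6 is the oxygen doubly bonded to C8, and O10 is the oxygen singly bonded to C8. O10 is bonded to O2, and O2 carries H2.

Where does O2 end up? Look at the right-hand side. O2 now bridges C5 and C7, so a three-membered ring has closed, and that ring is an epoxide. You still find the ketone carbonyl and the furan ring on C7, drawn as they were. And the carbon-carbon double bond? C5-C7 drops to a single bond.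

What becomes of H2? It stands on O6 in the second product, acetic acid. Now look at the two oxygens on C8. O6 was the doubly bonded oxygen and now bears the hydrogen, so C8-O6 drops to a single bond. O10 was the singly bonded oxygen, and O10-C8 rises to a double bond. The furan ring and the ketone carbonyl carry no labels, so the change is confined to the atoms you have just named.

How high is the barrier for all this, and how far does the number shift from one setting to the next?

Energies are electronic, at B3LYP-D3(BJ)/def2-SVP; the barrier is counted from the complex of the two partners; each number in a solvent rests on single points at the gas-phase geometries and is set against the gas phase; 0.5 kcal/mol or less counts as about the same. For this step the calculation finds a barrier of 22.8 kcal/mol in the gas phase. In the conductor-like model acetonitrile lowers the barrier by 1.1 kcal/mol and toluene lowers it by 0.7 kcal/mol. In SMD acetonitrile lowers the barrier by 0.8 kcal/mol and toluene lowers it by 0.8 kcal/mol. Which of the two continuum models is used, the conductor-like one or SMD, moves the barrier by no more than 0.5 kcal/mol for either solvent. Charges are IAO charges. The named atoms are C5 and C7 of the vinyl group, O2 and O10 of the oxygen-oxygen link, H2 on O2, and C8 and O6 of the carbonyl group of the partner; at them C5-O2, C7-O2 and H2-O6 form, O2-H2 and O2-O10 break, C5-C7 drops to a single bond, C8-O6 drops to a single bond, and O10-C8 rises to a double bond. At the transition state the named atoms bear about as much charge, signs aside, as at the reactant end of the path: within 0.10 e. In every 100 of the 8,461 steps computed alike whose named atoms bear about as much charge, signs aside, at the transition state, within 0.10 e, acetonitrile in the conductor-like model lowers the barrier in 54, raises it in 13 and leaves it about the same in 33: this step belongs to the 54 with the lower barrier; in SMD acetonitrile lowers this step's barrier.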